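The bonds to be made and broken stand in the labelled step `C[C:6](=O)[O:8][N-:3][C:2](=[O:4])[C:5]1(c2ccc(F)cc2)CC1>>C[C:6](=O)[O-:8].Fc1ccc([C:5]2([N:3]=[C:2]=[O:4])CC2)cc1`. C5-N3 forms, and C5-C2 and N3-O8 break. The reactant carries a three-membered carbon ring that also bears a fluorophenyl group. C5 is the ring atom with that group; it is bonded to C2 on the left of the arrow and to N3 on the right. N3 holds the formal negative charge of the reactant and is bonded to C2 and O8. On the right that charge stands on the carboxylate oxygen O8, and C2-N3 rises to a double bond, which leaves C2 doubly bonded to both N3 and O4. The step drawn here, read from left to right, is a Lossen rearrangement of an O-acyl hydroxamate anion to an isocyanate and a carboxylate ion.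

Three things are open. How high is the saddle point of this step? From where is that height counted? What becomes of the figure when the level of theory changes on unchanged structures?

The height comes first, and it needs a convention. The setting, unless another is named: electronic energy, ωB97M-V/def2-TZVP//B3LYP-D3(BJ)/ma-def2-SVP (with p functions on hydrogen), a conductor-like polarizable continuum model of water, with a barrier measured from the reactant at its lowest located minimum; the geometries were optimised in that medium too. For this step the calculation finds a 28.9 kcal/mol barrier in electronic energy above the reactant at its lowest located minimum at ωB97M-V/def2-TZVP//B3LYP-D3(BJ)/ma-def2-SVP (with p functions on hydrogen) in a conductor-like polarizable continuum model of water.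

Now the starting point. The path itself has a minimum at its reactant end, and that minimum is a zero of its own. Counted from there, the step shows a 28.9 kcal/mol barrier in electronic energy above the minimum at the reactant end of the path at ωB97M-V/def2-TZVP//B3LYP-D3(BJ)/ma-def2-SVP (with p functions on hydrogen) in a conductor-like polarizable continuum model of water.

Next comes the level of theory, with the geometries held as they are. Going level after level on the same structures (the saddle point and the minima on both sides, from B3LYP-D3(BJ)/ma-def2-SVP (with p functions on hydrogen)), the barrier in electronic energy above the reactant at its lowest located minimum in a conductor-like polarizable continuum model of water reads 25.4 kcal/mol at B3LYP-D3(BJ)/ma-def2-SVP (with p functions on hydrogen), 22.7 kcal/mol at B3LYP-D3(BJ)/def2-TZVP, 28.5 kcal/mol at ωB97X-D/def2-TZVP and 28.9 kcal/mol at ωB97M-V/def2-TZVP.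

Where does the step lead? The path ends with a reaction energy of -30.1 kcal/mol in electronic energy between the minima at the two ends of the path at ωB97M-V/def2-TZVP//B3LYP-D3(BJ)/ma-def2-SVP (with p functions on hydrogen) in a conductor-like polarizable continuum model of water. The geometry's own level gives a reaction energy of -34.3 kcal/mol in electronic energy between the minima at the two ends of the path at B3LYP-D3(BJ)/ma-def2-SVP (with p functions on hydrogen) in a conductor-like polarizable continuum model of water.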